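I start at the reactant end, where no bond has changed yet. Two molecules lie before me. One is `COc1ccccc1[C:6]#[N+:8][O-:4]`, an aryl ring with a methoxy group and, next to it, a linear chain of three atoms. In that chain C6 is drawn with a triple bond to N8, N8 carries the formal positive charge, and O4 carries the formal negative charge. The other molecule is `C1[CH:9]=[CH:2]1`, a ring of three carbons with one double bond, C9-C2.

Now I read the product, `COc1ccccc1[C:6]1=[N:8][O:4][C@@H:2]2C[C@H:9]12`. C6 is bonded to C9. O4 is bonded to C2. That gives me two new bonds: C6-C9 forms and O4-C2 forms. The three-carbon ring is still there, now joined along one edge to a new ring of five atoms. As drawn, C6-N8 drops to a double bond. As drawn, C9-C2 drops to a single bond. I commit to that list and move on.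

What is open? Where do the two pairs of atoms stand near the start of the stretch in which the bonds change? How high is the top, and where on the path does it lie? Do the bond changes come in one stage or in several? Where do the two new bonds stand near the product end?

I need two conventions. On bonding, by bond order is meant the Wiberg bond order in the IAO basis. On energies, unless something else is named, an energy here is an electronic energy at B3LYP-D3(BJ)/def2-SVP in the gas phase, and a barrier is counted from the complex of the two partners.

I look at the two gaps between the partners near the reactant end. The calculation finds that at 3% of the stretch of the path in which the bonds change the electronic energy at B3LYP-D3(BJ)/def2-SVP in the gas phase is 6.9 kcal/mol above the complex of the two partners, with C6-C9 at 2.54 Å (bond order 0.07), O4-C2 at 2.60 Å (0.06).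

Next I want the top of the path. I ask how high it is. The saddle point, with its reacting atoms in a ring of five, has a barrier in electronic energy above the complex of the two partners at B3LYP-D3(BJ)/def2-SVP in the gas phase that comes to 10.7 kcal/mol. A single-point energy on the same geometry yields a barrier in electronic energy above the complex of the two partners at ωB97M-V/def2-TZVP//B3LYP-D3(BJ)/def2-SVP in the gas phase that comes to 13.4 kcal/mol.

Where is that top? In the computed path the transition state lies at 25% of the stretch of the path in which the bonds change. As a verdict on its position, judged by how far the bond changes have come, the transition state is early.

Then the shape of the path. One stage or several? Along the path the bonds change in one stage.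

How do the two new bonds pass their midpoints? For the carbon-carbon bond, C6-C9 is half changed at 41% of the stretch of the path in which the bonds change. For the oxygen-carbon bond, O4-C2 is half changed at 52% of that stretch.

What remains is the product end. I look again at the same two contacts, now the two ring bonds of the product, and at the energy there. Along the computed path, at 98% of the stretch of the path in which the bonds change the electronic energy at B3LYP-D3(BJ)/def2-SVP in the gas phase is 50.6 kcal/mol below the complex of the two partners, with C6-C9 at 1.54 Å (bond order 0.99), O4-C2 at 1.58 Å (0.88).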